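`C/[CH:3]=[CH:7]/[CH:9]=[CH2:1].C1CC1[CH:5]=[O:2]`

Six atoms make up the ring in which the bonds change: C1, C9, C7 and C3 from the diene, and C5 and O2 from the aldehyde. This path takes the exo approach. The reaction as drawn runs `C/[CH:3]=[CH:7]/[CH:9]=[CH2:1].C1CC1[CH:5]=[O:2]>>C[C@H:3]1[CH:7]=[CH:9][CH2:1][C@H:5](C2CC2)[O:2]1`.

The diene is `C/[CH:3]=[CH:7]/[CH:9]=[CH2:1]`, an open chain of five carbons with two double bonds joined through a single bond. C1 is the bare methylene end of that unit. C3 is its other end, and it carries a hydrogen and the methyl group, the fifth carbon of the chain. C7 and C9 are the two inner carbons, each with one hydrogen.

The aldehyde is `C1CC1[CH:5]=[O:2]`. C5 is its carbonyl carbon, double-bonded to O2, and it carries one hydrogen and the cyclopropyl group. That group is a ring of three carbons, and it comes through the reaction intact.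

Two new bonds form in the same step: C1-C5 joins the methylene end of the diene to the carbonyl carbon, and C3-O2 joins the methyl-bearing end to the oxygen. C5-O2 drops to a single bond. C1-C9 and C7-C3 each drop to a single bond, and C9-C7 rises to a double bond.

The product is `C[C@H:3]1[CH:7]=[CH:9][CH2:1][C@H:5](C2CC2)[O:2]1`, a six-membered ring with one oxygen and one double bond in it. O2 stands in the ring between C3 and C5. C3 keeps its methyl group and C5 keeps its cyclopropyl group, so the two groups end up on the two ring carbons on either side of the oxygen. C7 and C9 are the two carbons of the ring's double bond, and C1 is now a ring methylene between C9 and C5. Both C3 and C5 are stereocentres in the product as drawn.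

For this reaction's class there is a card, counted over 36 reactions that we computed ourselves; as drawn, each is a hetero-Diels-Alder reaction of a diene with a heterodienophile, and each has a path that joins its two ends; all of them are computed here along the path that takes the exo approach, and pair butadiene or a 1-substituted open-chain diene with an aliphatic aldehyde. A barrier counts from the separated molecules; all energies are electronic, at ωB97M-V/def2-TZVP//B3LYP-D3(BJ)/def2-SVP in the gas phase. The card's median barrier is 27.4 kcal/mol, and eight of ten of its barriers lie between 21.1 kcal/mol and 30.8 kcal/mol. Tried on its own members, each left out in turn, the median of the others misses the calculated barrier by 2.8 kcal/mol on the mean; 50% of these estimates lie within two kcal/mol. Left out in its turn, this reaction is given 27.5 kcal/mol. The barrier from the calculation itself is 26.8 kcal/mol. Among the card's barriers this one lies inside the span that holds eight of ten. The estimate is 0.7 kcal/mol too high; this miss is smaller than the card's mean error, 2.8 kcal/mol. At the saddle point, C1-C5: between 2.00 Å and 2.19 Å in eight of ten of the card's reactions, 2.08 Å by the card's estimate, 2.04 Å in the calculation; C3-O2: between 1.87 Å and 2.05 Å in eight of ten of the card's reactions, 1.97 Å by the card's estimate, 2.03 Å in the calculation. The saddle point is central, judged by how far the bond changes have come.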